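Start with the structures, before any energy: `F/[CH:3]=[CH:2]/[CH+][C:6](c1ccccc1)=[CH2:8]>>F[C@@H:3]1[CH2:8][C+:6](c2ccccc2)C=[CH:2]1`. What sits on the reacting atoms? C3 carries a fluorine and one hydrogen. C8 is a methylene end. C6, next to C8, carries the phenyl group. The positive charge is drawn on the unlabelled carbon between C2 and C6.

On the right, C8-C3 forms, and C2-C3 and C8-C6 each drop to a single bond. The charge is now drawn on C6, and the double bond lies between C2 and the carbon that held the charge on the left. The drawn product holds a five-membered carbon ring.

The step drawn here, read from left to right, is a 4 pi electrocyclic ring closure of a pentadienyl cation.

What has to be known next? How high is the saddle point, and how far does that height depend on the way it is counted? A barrier means nothing until its kind of energy and its zero are fixed. What follows is electronic energy at ωB97M-V/def2-TZVP on geometries from B3LYP-D3(BJ)/def2-SVP in the gas phase wherever nothing else is named, with each barrier counted from the reactant at its lowest located minimum.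

On that footing, the step has a barrier in electronic energy above the reactant at its lowest located minimum at ωB97M-V/def2-TZVP//B3LYP-D3(BJ)/def2-SVP in the gas phase that comes to 6.9 kcal/mol.

What happens once the vibrations count? With zero-point energy included, the step has a barrier in electronic energy with zero-point energy above the reactant at its lowest located minimum at ωB97M-V/def2-TZVP//B3LYP-D3(BJ)/def2-SVP in the gas phase that comes to 6.7 kcal/mol.

And enthalpy? The step shows a barrier in enthalpy above the reactant at its lowest located minimum at ωB97M-V/def2-TZVP//B3LYP-D3(BJ)/def2-SVP in the gas phase that comes to 6.0 kcal/mol.

Free energy comes next, with every mode harmonic and the pressure standard state. Here the calculation returns a barrier in free energy (harmonic, 1 atm) above the reactant at its lowest located minimum at ωB97M-V/def2-TZVP//B3LYP-D3(BJ)/def2-SVP in the gas phase that comes to 7.8 kcal/mol.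

What about the move from electronic to free energy on its own? Here going from electronic energy to free energy (harmonic, 1 atm) at B3LYP-D3(BJ)/def2-SVP in the gas phase moves the barrier, counted from the reactant at its lowest located minimum, by 0.9 kcal/mol, which counts as about the same.

Harmonic treatment is itself a choice. In the treatment of low modes after Grimme, each vibration's entropy lies between that of a harmonic oscillator and that of a free rotor, the softer the vibration the closer to the rotor, while zero-point energy and enthalpy stay harmonic. What does that do to the number? The step then has a barrier in free energy (low modes after Grimme, 1 atm) above the reactant at its lowest located minimum at ωB97M-V/def2-TZVP//B3LYP-D3(BJ)/def2-SVP in the gas phase that comes to 7.6 kcal/mol.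

One choice remains, the standard state. With harmonic modes the step carries a barrier in free energy (harmonic, 1 M) above the reactant at its lowest located minimum at ωB97M-V/def2-TZVP//B3LYP-D3(BJ)/def2-SVP in the gas phase that comes to 7.8 kcal/mol. With the low modes after Grimme it carries a barrier in free energy (low modes after Grimme, 1 M) above the reactant at its lowest located minimum at ωB97M-V/def2-TZVP//B3LYP-D3(BJ)/def2-SVP in the gas phase that comes to 7.6 kcal/mol.

Where does the step lead?

The step carries a -30.3 kcal/mol reaction energy in electronic energy between the minima at the two ends of the path at B3LYP-D3(BJ)/def2-SVP in the gas phase.

The step also carries a -33.1 kcal/mol reaction energy in electronic energy between the minima at the two ends of the path at ωB97M-V/def2-TZVP//B3LYP-D3(BJ)/def2-SVP in the gas phase.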